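Looking at `C[N:3]=[N+:2]=[N-:1].Brc1ccc(C[C:9]#[CH:8])cc1>>C[n:3]1[n:2][n:1][cH:8][c:9]1Cc1ccc(Br)cc1`, the forecaster thought about which ends of the two molecules would meet. As drawn, from left to right, this step is a 1,3-dipolar cycloaddition of an azide to an alkyne. Partner A is `C[N:3]=[N+:2]=[N-:1]`, which bears N1, N2 and N3, and partner B is `[CH:8]#[C:9]Cc1ccc(Br)cc1`, which bears C8 and C9.

Which atoms does the drawing join? Two bonds form, N1-C8 and N3-C9. The product holds a ring of five atoms. N3 bears the methyl group. C9 bears the methylene link to the bromophenyl ring, and C8 bears a hydrogen.

Which pair should draw closest at the saddle point? The forecaster mistook N1 for the most nucleophilic end of the azide, which is really the substituted nitrogen N3, and reasoned that C8 would be the most accessible alkyne carbon. On that reasoning, N1 and C8 should approach closest. Pairing the two substituted atoms N3 and C9 should weaken the orbital overlap, so N3-C9 should stay noticeably longer than N1-C8.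

How high should the climb be? The forecaster judged the bromophenyl ring a spectator with a mild inductive pull. With no metal present, it expected an ordinary thermal barrier. It reasoned that a path to neighbouring substituents on the ring should push that barrier up slightly.

What should the transition state look like? The forecaster expected both new bonds to be partly formed and still short of their final length. It concluded that the transition state would be central.

Now the energies. Unless the sentence names something else, read every energy as electronic energy at B3LYP-D3(BJ)/def2-TZVP on geometries from B3LYP-D3(BJ)/def2-SVP in the gas phase and every barrier as measured from the complex of the two partners. Across the whole step the calculation has a reaction energy that comes to -63.0 kcal/mol in electronic energy between the minima at the two ends of the path at B3LYP-D3(BJ)/def2-TZVP//B3LYP-D3(BJ)/def2-SVP in the gas phase. What does the climb cost each molecule? The electronic distortion energy of partner B at B3LYP-D3(BJ)/def2-SVP in the gas phase, 8.4 kcal/mol, is smaller than that of partner A, 18.8 kcal/mol. The 18.8 kcal/mol of electronic energy to distort partner A, the 8.4 kcal/mol of electronic energy to distort partner B and the electronic interaction energy of -15.3 kcal/mol between them add up to the barrier of 11.9 kcal/mol in electronic energy above the separated molecules at B3LYP-D3(BJ)/def2-SVP in the gas phase. Counted the main way, the calculation gives a 21.9 kcal/mol barrier in electronic energy above the complex of the two partners at B3LYP-D3(BJ)/def2-TZVP//B3LYP-D3(BJ)/def2-SVP in the gas phase. The blind forecast of 27.0 kcal/mol for the barrier in electronic energy above the complex of the two partners at B3LYP-D3(BJ)/def2-TZVP//B3LYP-D3(BJ)/def2-SVP in the gas phase turned out 5.1 kcal/mol too high.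

How far apart are the reacting atoms at the saddle point? This structure has a single imaginary frequency of 433i cm-1. Its geometry has N3-C9 measuring 2.23 Å at the transition state. The forecast of 2.35 Å for N3-C9 turned out 0.12 Å too long, which counts as a hit. The other new contact comes with N1-C8 measuring 2.11 Å. The forecast of 2.15 Å for N1-C8 turned out 0.04 Å too long, which counts as a hit. The finished ring has N3-C9 measuring 1.36 Å at the product end of the path and N1-C8 measuring 1.36 Å.

What remains is the look of the transition state. The charges are IAO charges and the bond orders are of Wiberg's kind, in the IAO basis, at B3LYP-D3(BJ)/def2-SVP. The new contacts stand at an N3-C9 bond order of 0.26 at the transition state and an N1-C8 bond order of 0.33. The azide chain and the triple bond show an N3-N2 bond order of 1.48, an N2-N1 bond order of 2.08 and a C9-C8 bond order of 2.53. N3-C9 has made 21% of its change in bond order. N1-C8 has made 24% of its change in bond order. The two forming bonds have made 22% of their change in bond order on average. The blind forecast that the transition state would be central does not hold: the transition state is early.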